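Notes to self on this pair. The chloro member: `Cl/[CH:4]=[CH:3]/[CH:7]=[CH2:5].O=C1OC(=O)[CH:1]=[CH:2]1>>O=C1OC(=O)[C@H:1]2[C@H:4](Cl)[CH:3]=[CH:7][CH2:5][C@@H:2]12`. The methyl member: `C/[CH:4]=[CH:3]/[CH:7]=[CH2:5].O=C1OC(=O)[CH:1]=[CH:2]1>>C[C@H:4]1[CH:3]=[CH:7][CH2:5][C@@H:2]2C(=O)OC(=O)[C@H:1]12`. The two reactions drawn here belong to one class: read from left to right, each is a Diels-Alder reaction.

Same in both: the dienophile, a five-membered cyclic anhydride whose ring holds C1 and C2, two carbonyl carbons and one ring oxygen. C1 and C2 are joined by a double bond, and each carries one of the carbonyl carbons. Also the same: the four-carbon diene chain C5, C7, C3, C4, with double bonds at C5-C7 and C3-C4 and the single bond C7-C3 between them. C5 is a plain methylene end. Two bonds form, C5-C2 and C4-C1, and none is drawn as breaking. C5-C7, C3-C4 and C2-C1 each drop to a single bond, and C7-C3 rises to a double bond. The one change sits on C4, the diene's other end: the chloro member has a chlorine atom there, the methyl member a methyl group, directly on an atom that gains a bond. Each product is a bicyclic anhydride: a new six-membered carbon ring of C1, C2, C5, C7, C3 and C4, with its double bond at C7-C3, fused to the five-membered ring through C2-C1. C4 in that ring carries the chlorine or the methyl group, and C1, C2 and C4 are drawn as stereocentres.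

The two barriers have the same kind of zero: the separated molecules; the numbers compared are electronic energies in the gas phase; the geometries come from B3LYP-D3(BJ)/def2-SVP for both levels; no lower barrier is named where the two lie within 1.0 kcal/mol. The chloro member's barrier stands at 9.1 kcal/mol and the methyl member's at 5.8 kcal/mol at B3LYP-D3(BJ)/def2-SVP: the methyl member has the lower barrier, by 3.3 kcal/mol. At ωB97M-V/def2-TZVP, the chloro member has a barrier of 16.3 kcal/mol and the methyl member one of 13.1 kcal/mol; between the two lies a gap of 3.2 kcal/mol, the methyl member being the lower. The chloro member's barrier moves by +7.2 kcal/mol from B3LYP-D3(BJ)/def2-SVP to ωB97M-V/def2-TZVP, the methyl member's by +7.3 kcal/mol; the gap between the two, counted as the methyl member's barrier less the chloro member's, changes from -3.3 kcal/mol to -3.2 kcal/mol, by 0.1 kcal/mol. With 3,504 pairs of 3,747 reactions of this class counted, by size, the median move is 6.8 kcal/mol for a barrier and 0.4 kcal/mol for a gap, and eight gaps of ten move by 0.8 kcal/mol or less; the order that is called at B3LYP-D3(BJ)/def2-SVP, in 2,050 pairs, stands at ωB97M-V/def2-TZVP in 1,708, is turned round in 3 and is too close to call in 339; this pair is among those counted. Where a further pair of the class comes in, the gap at B3LYP-D3(BJ)/def2-SVP stands for the gap at ωB97M-V/def2-TZVP, give or take 0.8 kcal/mol in eight cases of ten; a single barrier is another matter: its median move, 6.8 kcal/mol, is at least twice the gap's, 0.4 kcal/mol; none of these numbers says how accurate either level is. Worked on this pair: a move of 0.1 kcal/mol, within the allowance of 0.8 kcal/mol; the methyl member has the lower barrier at B3LYP-D3(BJ)/def2-SVP and at ωB97M-V/def2-TZVP alike: the order holds.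

How often such an estimate holds was counted on some computed cases of the class; for further cases it may hold less often.

Each member's transition state is the exo one; the endo paths are not compared here.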